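What happens in this step, and how high is its barrier: `c1ccc([N+:9](=[NH:4])[NH-:7])cc1.C[C:1]#[C:2]C>>C[C:1]1=[C:2](C)[NH:7][N:9](c2ccccc2)[NH:4]1`?

Start with the ring of atoms in which the bonds change: at the transition state the reacting atoms form a ring of five, N4, N9, N7, C2 and C1. Three of these atoms come from the nitrogen partner and two from the alkyne. Take the nitrogen partner as drawn. It is an open chain of three nitrogens with N9 in the middle, and N9 carries the phenyl group and a positive formal charge. N4 stands at one end, joined to N9 by a double bond and bearing one hydrogen. N7 stands at the other end, joined to N9 by a single bond and bearing one hydrogen and a negative formal charge. In the other partner, C1 and C2 are joined by a triple bond and each carries one methyl group, so the alkyne reads the same from either end.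

Now read the product. It has a five-membered ring in which N4 is bonded to C1 and N7 is bonded to C2. Each end of the nitrogen chain has picked up one alkyne carbon, so two bonds form, N4-C1 and N7-C2, both in the same step. N4-N9 drops to a single bond, and N9-N7 is drawn as a single bond on both sides. C1-C2 drops to a double bond, which stays in the ring. N9 ends up with three single bonds, to the phenyl group, N4 and N7, and the product as drawn carries no formal charges. The hydrogens stay on N4 and N7.

What does it cost to reach that arrangement of five atoms?

Energies are electronic, at B3LYP-D3(BJ)/def2-SVP; the barrier is counted from the complex of the two partners; each number in a solvent rests on single points at the gas-phase geometries and is set against the gas phase; 0.5 kcal/mol or less counts as about the same.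

The calculation assigns the closure of this ring a barrier of 20.1 kcal/mol in the gas phase.

The phenyl group stays bonded to N9 in reactant and product alike.

With the conductor-like model, acetonitrile raises the barrier by 1.3 kcal/mol; toluene raises it by 0.7 kcal/mol.

With SMD, acetonitrile raises the barrier by 0.9 kcal/mol; toluene raises it by 0.3 kcal/mol: the second counts as about the same as in the gas phase.

The two methyl groups stay on C1 and C2 from reactant to product.

For each solvent the two continuum models, the conductor-like one and SMD, give barriers within 0.5 kcal/mol of each other.

By charge is meant the IAO charge.

The labelled atoms are N4, N9 and N7 of the nitrogen chain and C1 and C2 of the alkyne; at them N4-C1 and N7-C2 form, N4-N9 drops to a single bond and C1-C2 drops to a double bond.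

Signs aside, the labelled atoms bear 0.31 e less charge at the transition state than at the reactant end of the path.

Take 100 steps computed alike whose labelled atoms bear over 0.10 e less charge, signs aside, at the transition state: acetonitrile in the conductor-like model lowers the barrier in 31 of them, leaves it about the same in 36 and raises it in 33; this step is among the 33 with the higher barrier; in SMD acetonitrile raises this step's barrier.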